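We start from the bonds in this drawing: `C[O-:2].O=C1C=C[C:8](=[O:3])[C:7](F)=[CH:1]1>>C[O:2][C@H:1]1C(=O)C=C[C:8]([O-:3])=[C:7]1F`. One bond forms, O2-C1, and no bond is drawn as breaking. Three others are redrawn around the ring: C1-C7 drops to a single bond, C7-C8 rises to a double bond, and C8-O3 drops to a single bond. The negative charge stands on O2 on the left of the arrow and on O3 on the right of it.

The step drawn here, read from left to right, is a conjugate addition to an unsaturated carbonyl compound. Partner A is `C[O-:2]`, which bears O2, and partner B is `O=C1C=C[C:8](=[O:3])[C:7](F)=[CH:1]1`, which bears C1, O3, C7 and C8.

Now the neighbours of the reacting atoms. C1 carries one hydrogen and is joined to C7 and to the other carbonyl carbon of the ring. C7 carries the fluorine, and C8 carries O3. O2 carries the methyl group. Several questions stand open on the board. How long is the new bond at the transition state, and how far has it come? How far have the ring bonds moved by then? Which partner gives electrons, and what does it cost each partner to reach its shape?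

We take the geometry to begin with. By bond order is meant the Wiberg bond order in the IAO basis, by charge the IAO charge, at B3LYP-D3(BJ)/ma-def2-SVP (with p functions on hydrogen). The optimised saddle point has O2-C1 at 1.95 Å at the transition state, beside O2-C1 at 1.43 Å at the product end of the path. In bond order, the structure shows an O2-C1 bond order of 0.39 at the transition state, and O2-C1 has covered 38% of the way to its product bond order. Around the ring we read a C1-C7 bond order of 1.41, a C7-C8 bond order of 1.22 and a C8-O3 bond order of 1.53. The transition state is early.

Now for the electrons and the energies. The level is ωB97M-V/def2-TZVP//B3LYP-D3(BJ)/ma-def2-SVP (with p functions on hydrogen) in a conductor-like polarizable continuum model of dimethyl sulfoxide and the energies are given in electronic energy, unless something else is named; a barrier is counted from the complex of the two partners; the geometries were optimised in that medium too. Which way does charge run between the partners? For the two possible directions of flow, the gap from the HOMO of partner B to the LUMO of partner A at B3LYP-D3(BJ)/ma-def2-SVP (with p functions on hydrogen), 8.7 eV, is larger than the gap from the HOMO of partner A to the LUMO of partner B at B3LYP-D3(BJ)/ma-def2-SVP (with p functions on hydrogen), 0.8 eV. Partner A has given up 0.55 e of charge at the transition state, and partner B has taken up 0.55 e of charge at the transition state. On the oxygen end we compare -0.66 e on O2 at the reactant end of the path with -0.61 e on O2 at the transition state. On the carbon end we compare -0.16 e on C1 at the reactant end of the path with -0.07 e on C1 at the transition state.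

What does bending each partner cost? The electronic distortion energy of partner A at B3LYP-D3(BJ)/ma-def2-SVP (with p functions on hydrogen) in a conductor-like polarizable continuum model of dimethyl sulfoxide, 0.7 kcal/mol, is smaller than that of partner B, 8.6 kcal/mol. Set against that cost is an electronic interaction energy of -22.9 kcal/mol between the two distorted partners at the transition state at B3LYP-D3(BJ)/ma-def2-SVP (with p functions on hydrogen) in a conductor-like polarizable continuum model of dimethyl sulfoxide.

How high, then, is the climb from the complex? The calculation gives a barrier of 4.3 kcal/mol in electronic energy above the complex of the two partners at ωB97M-V/def2-TZVP//B3LYP-D3(BJ)/ma-def2-SVP (with p functions on hydrogen) in a conductor-like polarizable continuum model of dimethyl sulfoxide. And where does the step end? It closes with a reaction energy in electronic energy between the minima at the two ends of the path at ωB97M-V/def2-TZVP//B3LYP-D3(BJ)/ma-def2-SVP (with p functions on hydrogen) in a conductor-like polarizable continuum model of dimethyl sulfoxide that comes to -10.3 kcal/mol.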